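Which bonds have to be made and broken, by their atom labels, in `CCC[C:6]1([N+:2](=[O:9])[O-:5])CCC[CH2:4]1>>CCC[C:6]1=[CH:4]CCC1.[N:2](=[O:9])[OH:5]`? The step drawn here, read from left to right, is a five-centre loss of nitrous acid from a nitroalkane. H4-C4 and C6-N2 break, and H4-O5 forms.

What does the reactant consist of? `CCC[C:6]1([N+:2](=[O:9])[O-:5])CCC[CH2:4]1` has a five-membered carbon ring that contains C6 and C4. C6 is a ring carbon with no hydrogen: besides its two ring bonds, it bears a propyl chain and, through C6-N2, the nitro group. C4 is its ring neighbour, a methylene carbon, and H4 is one of its two hydrogens.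

How is the nitro group drawn? N2 carries the formal positive charge and has a double bond to O9. O5 is singly bonded to N2 and carries the formal negative charge. O5 is the oxygen that receives H4.

What is new in the products? Two neutral molecules stand on the right. C4-C6 rises to a double bond. In `CCC[C:6]1=[CH:4]CCC1`, C6 bears the propyl chain and C4 a single hydrogen. In `[O:9]=[N:2][OH:5]`, O5 bears the former H4.

The geometries come from B3LYP-D3(BJ)/def2-SVP; the barriers, electronic energies in the gas phase, count from the reactant at its lowest located minimum. At B3LYP-D3(BJ)/def2-SVP this step's barrier is 40.0 kcal/mol, at ωB97M-V/def2-TZVP 42.9 kcal/mol: a move by +2.9 kcal/mol. Computed alike, 94 steps of its class show a median move of +3.1 kcal/mol; between +2.5 kcal/mol and +4.5 kcal/mol fall eight of ten moves: this step lies inside that span. The class's median added to the barrier at B3LYP-D3(BJ)/def2-SVP estimates the barrier at ωB97M-V/def2-TZVP for a next step computed alike, 1.4 kcal/mol being the allowance: of the steps counted, eight of ten or more bear that out. Taken as it is, this step's barrier at B3LYP-D3(BJ)/def2-SVP misses the one at ωB97M-V/def2-TZVP by 2.9 kcal/mol; the sum with the median, 43.1 kcal/mol, is 0.2 kcal/mol off, within the allowance. This step is one of the 94 steps counted.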